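`Fc1c(F)c(F)c([C:4]2=[CH:8][CH2:9]C[CH2:1]2)c(F)c1F`

A pentafluorophenyl ring sits on C4, and C4 stands right next to the reacting carbon C1, in the reaction as drawn: `Fc1c(F)c(F)c([C:4]2=[CH:8][CH2:9]C[CH2:1]2)c(F)c1F>>Fc1c(F)c(F)c([C:4]2=[CH:1]C[CH:9]=[CH:8]2)c(F)c1F.[H][H]`. As drawn, from left to right, this step is a loss of dihydrogen from a five-membered ring (a 1,4-elimination across the ring). On the left stands one molecule, a cyclopentene with a five-membered carbon ring and the pentafluorophenyl ring attached to it by a carbon-carbon bond at C4. Two of the five fluorines stand on the aromatic carbons on either side of that attachment point. The ring double bond of the left side is C8-C4, and C8 carries one hydrogen. C1 is a methylene carbon bonded to C4, and it holds H1 and one further hydrogen. C9 is a methylene carbon bonded to C8, and it holds H9 and one further hydrogen. A third methylene group, which has no label, links C1 and C9. On the right stand two molecules: a cyclopentadiene with the pentafluorophenyl ring on C4, and dihydrogen. The bond C1-H1 breaks, and the bond H9-C9 breaks. H9-H1 forms, and this new bond is the dihydrogen molecule. In the five-membered ring, C4-C1 rises to a double bond, C9-C8 rises to a double bond, and C8-C4 drops to a single bond. C4 and C8 are now the inner carbons of the diene. C1 and C9 are its outer carbons, with one hydrogen on each. Both levels are run on one set of geometries, from B3LYP-D3(BJ)/def2-SVP; a reaction energy is the difference between the separate, relaxed molecules of the two sides; the energies are electronic, in the gas phase. For this step the calculation gives a reaction energy of 31.5 kcal/mol at B3LYP/def2-SVP and of 33.0 kcal/mol at B3LYP-D3(BJ)/def2-SVP, a shift of +1.5 kcal/mol. In this class, with 210 steps counted, shifts run from +1.4 kcal/mol to +2.1 kcal/mol in eight cases of ten, with a median of +1.7 kcal/mol; among those counted, this step lies inside that span. On a further step of the class, the class's rule gives that step's reaction energy at B3LYP-D3(BJ)/def2-SVP as the one at B3LYP/def2-SVP plus 1.7 kcal/mol; 0.4 kcal/mol is the margin, as far as that span reaches from the median; what the margin covers is the shift's spread among the counted steps, not the error of either level. On this step: 31.5 kcal/mol plus 1.7 kcal/mol gives 33.2 kcal/mol; the calculation at B3LYP-D3(BJ)/def2-SVP has 33.0 kcal/mol; the difference, 0.2 kcal/mol, is inside the margin.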